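Question: for the step `C(F)(F)(c1cc([C@H](C(OC)=O)[N:8](CCC[CH2:2][Br:4])Cc2c(-c3c(F)cccc3)ccnc2)cc(c1)C(F)(F)F)F>>c1c(cc(C(F)(F)F)cc1[C@H](C(=O)OC)[N+:8]1(Cc2c(ccnc2)-c2ccccc2F)[CH2:2]CCC1)C(F)(F)F.[Br-:4]`, how high is the barrier and how long are N8-C2 and C2-Br4 at the transition state?

The forecaster could see the structures and the two bonds that change, and it could see no number of the calculation. The reaction is a cyclisation in which an amine drives out bromide from its own chain. Four methylene carbons link N8 to Br4, and C2 is the one bonded to Br4. N8 also bears a pyridylmethyl group and a carbon that carries the methyl ester group and an aryl ring with two trifluoromethyl groups. N8-C2 forms and C2-Br4 breaks. The product is a cation with a five-membered ring, and bromide is the anion.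

The forecaster reasoned that N8 would attack C2 from the back side with its lone pair. It reasoned that two neutral groups would become a cation and an anion in the gas phase, and that only attraction within the molecule would stabilise that separation. It expected this to push the barrier up. The forecaster judged N8 a poor nucleophile for a tertiary amine, since the carbon bearing the ester group and the aryl ring would withdraw electron density. It also expected the aromatic groups to help stabilise the departing bromide. The forecaster reasoned that bromide would be a good leaving group and that a primary carbon would be open to attack. It concluded that these effects should balance in its figure for the barrier. The forecaster pictured a transition state of ion-pair-like character, and it expected C2-Br4 to be strongly stretched and N8-C2 to be fairly advanced.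

The source of both energies and geometries is OrbMol v2 (a neural network potential). Turning to the calculation, barriers start from the reactant-side minimum, as gas-phase electronic energy. The step comes with a reaction energy that comes to 13.5 kcal/mol from start to end of the path, the products staying together as an ion pair. The climb to the transition state comes out as a 27.0 kcal/mol barrier. The blind guess of 24.0 kcal/mol for the barrier came out 3.0 kcal/mol too low. The path started from one starting conformer.

Now the geometry of the two changing bonds. Bond orders are Wiberg values, from GFN2-xTB. The transition state carries a bond order of 0.35 for N8-C2 in the transition structure and a bond order of 0.53 for C2-Br4.

The next question is the bond that breaks. The reactant has C2-Br4 of length 1.96 Å at the start of the path, and the optimised saddle point shows C2-Br4 measuring 2.54 Å in the transition structure. The guess of 2.60 Å for C2-Br4 turned out 0.06 Å too long.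

The bond that forms comes next. The product has N8-C2 measuring 1.54 Å in the path's last minimum, and the saddle point has N8-C2 of length 2.00 Å at the saddle. The forecast of 2.08 Å for N8-C2 turned out 0.08 Å too long. The potential was fitted to ωB97M-V/def2-TZVPD. The uphill reaction energy belongs to the gas phase. A polar solvent stabilises the ammonium and bromide ions, and there such a ring closure runs downhill.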